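`N#Cc1cccc([N:1]=[N+:2]=[N-:4])c1.COC(=O)C[C:7]#[CH:9]`

Two bonds have to be made in this step, N1-C7 and N4-C9, and the drawing marks none for breaking: `N#Cc1cccc([N:1]=[N+:2]=[N-:4])c1.COC(=O)C[C:7]#[CH:9]>>COC(=O)C[c:7]1[n:1](-c2cccc(C#N)c2)[n:2][n:4][cH:9]1`. The step drawn here, read from left to right, is a 1,3-dipolar cycloaddition of an azide to an alkyne.

The azide `N#Cc1cccc([N:1]=[N+:2]=[N-:4])c1` is a chain of three nitrogen atoms on a benzene ring, and the same ring bears a cyano group in the meta position. N1 is the nitrogen attached to the ring, N2 is the central nitrogen with the formal positive charge, and N4 is the terminal nitrogen with the formal negative charge. The alkyne `[CH:9]#[C:7]CC(=O)OC` has its triple bond between C7 and C9. C9 is the terminal carbon and carries a hydrogen, while C7 carries a methylene group that leads on to a methyl ester.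

The product `COC(=O)C[c:7]1[cH:9][n:4][n:2][n:1]1-c1cccc(C#N)c1` holds a five-membered ring. Going round it one meets N1, N2, N4, C9 and C7. The drawing therefore joins the nitrogen bearing the aryl group to the carbon bearing the methylene group, and the terminal nitrogen to the terminal carbon. The ester group and the cyano group have no bond drawn as changing, and both stay on the substituents of the new ring.

Three things are left to settle: where the transition state lies on the path, how high it stands, and what energy separates the two ends of the path. What follows is electronic energy at B3LYP-D3(BJ)/def2-SVP in the gas phase, with each barrier counted from the complex of the two partners, wherever nothing else is named. The charges are IAO charges and the bond orders are of Wiberg's kind, in the IAO basis. The path has a single stage. The atoms to look at are N1 and C7 on one side, N4 and C9 on the other: at 25% of the stretch of the path in which the bonds change, the electronic energy at B3LYP-D3(BJ)/def2-SVP in the gas phase is 19.1 kcal/mol above the complex of the two partners, with N1-C7 at 2.32 Å (bond order 0.20), N4-C9 at 2.11 Å (0.30).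

Where does the transition state lie? The transition state comes at 29% of the stretch of the path in which the bonds change. The two forming bonds have made 23% of their change in bond order at the transition state, on average: by that measure (under 40% early, over 60% late) it is early; where it lies on the way, in per cent of the stretch, is another measure.

How high does the transition state stand? In the calculation the climb comes to a 19.2 kcal/mol barrier in electronic energy above the complex of the two partners at B3LYP-D3(BJ)/def2-SVP in the gas phase. Beside it stands a 24.0 kcal/mol barrier in electronic energy above the complex of the two partners at ωB97M-V/def2-TZVP//B3LYP-D3(BJ)/def2-SVP in the gas phase.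

And where do N1-C7 and N4-C9 stand at the close of the stretch in which they change? At 100% of the stretch of the path in which the bonds change, the electronic energy at B3LYP-D3(BJ)/def2-SVP in the gas phase is 52.0 kcal/mol below the complex of the two partners, with N1-C7 at 1.46 Å (bond order 1.15), N4-C9 at 1.38 Å (1.29). The point at 100% of that stretch is not the path's end: its energy stands 11.2 kcal/mol above the minimum at the product end of the path. For the whole path the calculation finds a reaction energy that comes to -63.2 kcal/mol in electronic energy between the minima at the two ends of the path at B3LYP-D3(BJ)/def2-SVP in the gas phase.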